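How high is the barrier of the step drawn here, and what margin do I keep on a further step of its kind?

Start with the drawing, `C[Si](C)(C)/[C:8](=[C:1](\C)[N-:9][N+:3]#[C:7]C)[CH3:2]>>C[Si](C)(C)[C:8](/[C:1](C)=[N:9]\[N:3]=[CH:7]\C)=[CH2:2]`: a methyl group sits on C7, and C2 is a methyl carbon on C8, which also bears a trimethylsilyl group. As drawn, from left to right, this step is a [1,6] shift of hydrogen from a methyl group, cis to the dipole on the far carbon of the vinyl group, to the nitrile carbon of an N-vinyl nitrile imine, giving an azine. This shift is one of two rival steps of this nitrile imine, and this calculation does not show it to beat the other, ring closure to a 4H-pyrazole.

In the reactant, C7 is triply bonded to N3, which carries a formal positive charge; N3 is singly bonded to N9, which carries a formal negative charge. N9 is bonded to C1, and C1 bears a methyl group and a double bond to C8. The atoms C2, C8, C1, N9, N3 and C7 make an open chain, with H2 on C2 at one end and the nitrile carbon C7 at the other. H2 passes from C2 to C7: H2-C2 breaks and H2-C7 forms. C2-C8 rises to a double bond, leaving a methylene end at C2, and C8-C1 drops to a single bond. C1-N9 rises to a double bond, and N3-C7 drops to a double bond. The product carries no formal charges, and C7 in it bears H2 and a methyl group.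

The barriers told here are electronic energies, all at B3LYP-D3(BJ)/def2-SVP; barriers are heights above the reactant at its lowest located minimum; every structure stays as optimised in the gas phase; a solvent model changes the energy alone. For this step a barrier of 22.6 kcal/mol in the gas phase stands beside one of 22.3 kcal/mol in a conductor-like polarizable continuum model of acetonitrile, and the shift is -0.3 kcal/mol. Taking the 99 counted steps of the class together, the median of the shifts is -0.7 kcal/mol, and -1.1 kcal/mol to -0.3 kcal/mol is the span of eight in ten; this step does not belong to those counted and lies at the upper edge of that span. For a further step that belongs to this class, the estimate of the barrier in the conductor-like model of acetonitrile is the value in the gas phase less 0.7 kcal/mol; the margin on that is 0.4 kcal/mol, the farthest that the span runs from its median; the margin tells how well the one medium's barrier can stand in for the other's, nothing on the continuum model's accuracy; with 0.4 kcal/mol of margin on 0.7 kcal/mol, eight cases of ten share the sign of the shift, while its size runs from -1.1 kcal/mol to -0.3 kcal/mol: which way is settled, how far is not. This step's barrier by the rule is 22.6 kcal/mol less 0.7 kcal/mol, which is 21.9 kcal/mol, while the conductor-like model of acetonitrile gives 22.3 kcal/mol; the two lie 0.4 kcal/mol apart, inside the margin; the barrier in the gas phase, left as it is, lies 0.3 kcal/mol from the value computed in the conductor-like model of acetonitrile: nearer than the rule's estimate.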